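When `O=Cc1cccc([C:4]#[N+:5][S-:7])c1` adds to `CO[CH:1]=[CH2:9]`, which orientation of the two molecules has the smaller barrier, and what distinguishes the two transition states?

The bonds to be made join C4 and S7, the two outer atoms of the chain through N5, to C1 and C9, the two atoms of the carbon-carbon double bond. There are two ways to pair them. In the substituted carbon at sulfur path, C4-C9 and S7-C1 form, as in `O=Cc1cccc([C:4]#[N+:5][S-:7])c1.CO[CH:1]=[CH2:9]>>CO[C@@H:1]1[S:7][N:5]=[C:4](c2cccc(C=O)c2)[CH2:9]1`. In the substituted carbon at carbon path, C4-C1 and S7-C9 form, as in `O=Cc1cccc([C:4]#[N+:5][S-:7])c1.CO[CH:1]=[CH2:9]>>CO[C@H:1]1[C:4](c2cccc(C=O)c2)=[N:5][S:7][CH2:9]1`. No bond breaks in either path. Both share the bonds that lose order: C4-N5 drops from the triple bond drawn in the reactant to a double bond, and C1-C9 drops to a single bond.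

C1 is the carbon that carries the methoxy group, and C9 is the methylene end. C4 carries the aryl ring with its aldehyde group. As drawn, N5 bears a formal positive charge and S7 a formal negative charge; both formal charges are gone in the products. Either way the product is a five-membered ring with one sulfur and one nitrogen in it. The two products differ in where the methoxy-bearing carbon sits: bound to S7 in `CO[C@H:1]1[CH2:9][C:4](c2cccc(C=O)c2)=[N:5][S:7]1`, bound to C4 in `CO[C@@H]1CSN=C1c1cccc(C=O)c1`.

Three questions stand open. How far have the new bonds come at each transition state? How high is each barrier? And how do the charges on the reacting atoms differ between the two transition states?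

For the atoms discussed below, the charges are IAO charges and the bond orders are of Wiberg's kind, in the IAO basis, at B3LYP-D3(BJ)/def2-SVP. Start with the pairing of C1 with S7 and C9 with C4. The optimised structure shows 2.25 Å for C4-C9 and 3.05 Å for S7-C1 at the transition state of the substituted carbon at sulfur path. Now the opposite pairing, C1 with C4 and C9 with S7. Here the optimised structure has 2.20 Å for C4-C1 and 2.67 Å for S7-C9 at the transition state of the substituted carbon at carbon path. As for the position of these saddle points along the reaction, the transition state is early in both paths.

How high, then, is each barrier? For all the heights that come next, energies are given in electronic energy at ωB97M-V/def2-TZVP//B3LYP-D3(BJ)/def2-SVP in the gas phase, unless something else is named, and a barrier is counted from the separated molecules. In the calculation, from the substituted carbon at sulfur path to the substituted carbon at carbon path the barrier in electronic energy above the separated molecules at ωB97M-V/def2-TZVP//B3LYP-D3(BJ)/def2-SVP in the gas phase goes up by 4.2 kcal/mol, from 8.3 kcal/mol to 12.5 kcal/mol. Of the two orientations, the substituted carbon at sulfur path is favoured over the substituted carbon at carbon path, of the paths computed. The same two saddle points also carry a second pair of barrier heights: the barrier in electronic energy above the separated molecules at B3LYP-D3(BJ)/def2-SVP in the gas phase on the substituted carbon at carbon path, 7.4 kcal/mol, is higher than that on the substituted carbon at sulfur path, 2.9 kcal/mol.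

The two rings are isomers, so their energies can be set side by side. For the whole step, the reaction energy in electronic energy between the separate, relaxed molecules of the two sides at ωB97M-V/def2-TZVP//B3LYP-D3(BJ)/def2-SVP in the gas phase on the substituted carbon at carbon path, -49.0 kcal/mol, is higher than that on the substituted carbon at sulfur path, -52.3 kcal/mol.

What distinguishes the two transition states? C4 is the carbon that bonds in both pairings, and the charge on C4 at the transition state of the substituted carbon at carbon path, 0.08 e, is more negative than that at the transition state of the substituted carbon at sulfur path, 0.11 e. The two carbons of the former double bond carry -0.37 e on C9 at the transition state of the substituted carbon at sulfur path and 0.10 e on C1. In the rival structure the same two atoms carry -0.34 e on C9 at the transition state of the substituted carbon at carbon path and 0.04 e on C1. S7 remains, the atom drawn with the formal negative charge. The charge on S7 at the transition state of the substituted carbon at carbon path, 0.06 e, is more positive than that at the transition state of the substituted carbon at sulfur path, -0.06 e.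

Does the charge on S7 at the transition state go along with the barrier here?

In this pair the lower barrier in electronic energy above the separated molecules at ωB97M-V/def2-TZVP//B3LYP-D3(BJ)/def2-SVP in the gas phase goes with the more negative charge on S7 at the transition state.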